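Two molecules are drawn, `C[C@H:2]1[O:7][C:8](=O)[CH2:1][CH:3]=[C:9]1C(=O)C(F)(F)F` and `COc1cccc([C:9]2=[CH:3][CH2:1][C:8](=O)[O:7][C@H:2]2C)c1`, and they differ in one group. Each is a six-membered ring with one ring oxygen, a carbonyl carbon, a methylene, a double bond and a carbon bearing a methyl group. Around the ring the atoms run O7, C8, C1, C3, C9, C2, with the double bond between C3 and C9. The reaction breaks C1-C8 and C2-O7. O7 and C8 leave as carbon dioxide, and C1, C3, C9 and C2 remain as a diene. The group that varies sits on C9: trifluoroacetyl in one member, 3-methoxyphenyl in the other. C9 belongs to the new diene and stands next to C2, the carbon that gives up its oxygen.

What should that change do to the barrier? The forecaster reasoned that C2 would develop positive character and share it with C9 and C3, which is mistaken for C9, since allyl resonance spreads the charge to C3 but not to the middle carbon. On the forecaster's premise, a group on C9 that feeds electron density into those atoms should ease the step, and one that pulls density out should hinder it. The forecaster argued that the aryl ring would, on the same mistaken premise, stabilise that charge, and that it would extend the conjugation of the emerging diene. The trifluoroacetyl group was thought to be a strong acceptor that would draw density from a carbon wrongly taken to share the charge. Its carbonyl should already be conjugated in the reactant, and it would gain little from forming the diene. The forecaster concluded that the 3-methoxyphenyl member would have the lower barrier, and it guessed a size for the gap.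

The level is ωB97M-V/def2-TZVP//B3LYP-D3(BJ)/def2-SVP in the gas phase and the energies are given in electronic energy, unless something else is named; a barrier is counted from the reactant at its lowest located minimum. On the direction of the change, the blind forecast that the 3-methoxyphenyl member would have the lower barrier holds: the barrier in electronic energy above the reactant at its lowest located minimum at ωB97M-V/def2-TZVP//B3LYP-D3(BJ)/def2-SVP in the gas phase for the trifluoroacetyl member, 43.7 kcal/mol, is higher than that for the 3-methoxyphenyl member, 42.5 kcal/mol. In the calculation, the barrier in electronic energy above the reactant at its lowest located minimum at ωB97M-V/def2-TZVP//B3LYP-D3(BJ)/def2-SVP in the gas phase of the 3-methoxyphenyl member lies 1.2 kcal/mol below that of the trifluoroacetyl member. The blind forecast of 3.0 kcal/mol for the gap by which the 3-methoxyphenyl member would lie below the other, both barriers taken in electronic energy above the reactant at its lowest located minimum at ωB97M-V/def2-TZVP//B3LYP-D3(BJ)/def2-SVP in the gas phase, came out 1.8 kcal/mol too large, which counts as a hit.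

Now the two transition states, one bond at a time. The group on C9 stands next to C2. The bond to ask about now is C2-O7. In the optimised structures, C2-O7 at the transition state of the 3-methoxyphenyl member, 2.22 Å, is longer than that bond at the transition state of the trifluoroacetyl member, 2.12 Å. Across the ring lies the other breaking bond, and there C1-C8 at the transition state of the 3-methoxyphenyl member, 1.76 Å, is shorter than that bond at the transition state of the trifluoroacetyl member, 1.87 Å.

Bond orders are Wiberg bond orders in the IAO basis, at B3LYP-D3(BJ)/def2-SVP. How far has each bond come? Bond by bond, at the transition state of the trifluoroacetyl member, C1-C8 is less advanced than C2-O7, and at the transition state of the 3-methoxyphenyl member, C1-C8 is less advanced than C2-O7. Across both breaking bonds, the mean share of their change in bond order that the two breaking bonds have made at the transition state of the trifluoroacetyl member, 58%, and that at the transition state of the 3-methoxyphenyl member, 54%, are about the same.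

How evenly do they change? The synchronicity at the transition state of the trifluoroacetyl member, 0.81, is larger than that at the transition state of the 3-methoxyphenyl member, 0.66.

Where on the path do the saddle points stand? The transition state is central in both members.

Where does the step end? Each member gives carbon dioxide and a diene, and in the calculation the reaction energy in electronic energy between the separate, relaxed molecules of the two sides at ωB97M-V/def2-TZVP//B3LYP-D3(BJ)/def2-SVP in the gas phase for the 3-methoxyphenyl member, 3.9 kcal/mol, is lower than that for the trifluoroacetyl member, 8.0 kcal/mol.

Does the C2-O7 distance at the transition state go along with the barrier in this pair?

In this pair the lower barrier in electronic energy above the reactant at its lowest located minimum at ωB97M-V/def2-TZVP//B3LYP-D3(BJ)/def2-SVP in the gas phase goes with the longer C2-O7 distance at the transition state.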